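`N#Cc1ccc([C:7]([S:1][CH2:9][CH:3]=[CH2:2])=[CH2:8])cc1`

Before any energy is trusted, what has to happen to the bonds? C8-C2 forms and S1-C9 breaks. Those are the one bond made and the one bond lost in `N#Cc1ccc([C:7]([S:1][CH2:9][CH:3]=[CH2:2])=[CH2:8])cc1>>N#Cc1ccc([C:7](=[S:1])[CH2:8][CH2:2][CH:3]=[CH2:9])cc1`.

What else do the drawn structures demand? C7-S1 rises to a double bond. C9-C3 rises to a double bond too. C8-C7 drops to a single bond, and C3-C2 drops to a single bond. The reactant `[CH2:2]=[CH:3][CH2:9][S:1][C:7](=[CH2:8])c1ccc(C#N)cc1` carries sulfur between an allyl group and a vinyl carbon. The product `[CH2:9]=[CH:3][CH2:2][CH2:8][C:7](=[S:1])c1ccc(C#N)cc1` carries a thiocarbonyl group and a terminal alkene. The cyano group and its benzene ring stand on C7 on both sides and take no part in the list of changing bonds.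

What shape does the saddle point have? The reacting atoms form a ring of six atoms there, a chair. At which level was that geometry found? At B3LYP-D3(BJ)/def2-SVP, in the gas phase; the other levels are single points on the structures optimised there.

A barrier is a barrier at some level. Which convention applies? Let it be stated once: what follows is electronic energy at B3LYP-D3(BJ)/def2-SVP in the gas phase wherever nothing else is named, with each barrier counted from the reactant at its lowest located minimum.

How does the number differ when the level is exchanged while the structures stay put? Take the level with the same basis set to begin with: going from B3LYP-D3(BJ)/def2-SVP to ωB97X-D/def2-SVP//B3LYP-D3(BJ)/def2-SVP, in electronic energy in the gas phase, raises the barrier, counted from the reactant at its lowest located minimum, by 5.2 kcal/mol. And the level whose name carries the other basis set? There, going from B3LYP-D3(BJ)/def2-SVP to ωB97M-V/def2-TZVP//B3LYP-D3(BJ)/def2-SVP, in electronic energy in the gas phase, raises the barrier, counted from the reactant at its lowest located minimum, by 6.7 kcal/mol.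

Which barriers stand behind these shifts? For the geometry's own level the calculation finds a barrier in electronic energy above the reactant at its lowest located minimum at B3LYP-D3(BJ)/def2-SVP in the gas phase that comes to 18.7 kcal/mol. The single points on the same structures yield a barrier in electronic energy above the reactant at its lowest located minimum at ωB97X-D/def2-SVP//B3LYP-D3(BJ)/def2-SVP in the gas phase that comes to 23.9 kcal/mol. The remaining entry is a barrier in electronic energy above the reactant at its lowest located minimum at ωB97M-V/def2-TZVP//B3LYP-D3(BJ)/def2-SVP in the gas phase that comes to 25.5 kcal/mol.

What of the two sides of the step, reactant against product? The optimised minima show a reaction energy of -4.2 kcal/mol in electronic energy between the separate, relaxed molecules of the two sides at B3LYP-D3(BJ)/def2-SVP in the gas phase. Next in the order of levels comes a reaction energy of -5.2 kcal/mol in electronic energy between the separate, relaxed molecules of the two sides at ωB97X-D/def2-SVP//B3LYP-D3(BJ)/def2-SVP in the gas phase. The computed series closes with a reaction energy of -1.7 kcal/mol in electronic energy between the separate, relaxed molecules of the two sides at ωB97M-V/def2-TZVP//B3LYP-D3(BJ)/def2-SVP in the gas phase.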